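At the reactant end of the path, before any bond has started to change, there are two molecules: `C/[N:3]=[N+:9](\C)[N-:5]C(=O)C(F)(F)F` and `CC(C)[C:8]#[CH:6]`. The step that joins them is `C/[N:3]=[N+:9](\C)[N-:5]C(=O)C(F)(F)F.CC(C)[C:8]#[CH:6]>>CC(C)[C:8]1=[CH:6][N:3](C)[N:9](C)[N:5]1C(=O)C(F)(F)F`. The step drawn here, read from left to right, is a 1,3-dipolar cycloaddition of an azimine to an alkyne.

Take the azimine. Its backbone is a chain of three nitrogen atoms, N3, N9 and N5. N3, at one end of the chain, carries a methyl group and is joined by a double bond to N9. N9, the middle atom, carries a second methyl group and bears the formal positive charge. N5, at the other end, bears the formal negative charge and is joined to N9 by a single bond. N5 also carries a trifluoroacetyl group: its carbonyl carbon is bonded directly to N5, and that carbon in turn carries a trifluoromethyl group.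

The alkyne has its triple bond at the end of the molecule. C6 carries a hydrogen atom, C8 carries an isopropyl group, and the triple bond joins the two.

Now the bonds. N3 meets C6, the carbon with the hydrogen atom, and the new bond N3-C6 forms. N5 meets C8, the carbon with the isopropyl group, and the new bond N5-C8 forms. Two bonds form in the same step. N3-N9 drops to a single bond, and C6-C8 drops to a double bond. N9-N5 is drawn as a single bond on both sides of the arrow, while the two formal charges on N9 and N5 are absent from the product as drawn. At the saddle point the reacting atoms N3, N9, N5, C8 and C6 form a ring of five atoms.

The product is `CC(C)[C:8]1=[CH:6][N:3](C)[N:9](C)[N:5]1C(=O)C(F)(F)F`, a neutral ring of five atoms as drawn. Going round it from N3, the atoms run N3, N9, N5, C8, C6 and back to N3. Each of the three nitrogen atoms keeps its group: a methyl group on N3, a methyl group on N9, the trifluoroacetyl group on N5. C8 keeps its isopropyl group and stands next to N5. C6 keeps its hydrogen atom and stands next to N3.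

How far a bond has come means the share that it has made of its change in Wiberg bond order between the path's two ends; energies are electronic, at B3LYP-D3(BJ)/def2-SVP, in the gas phase, counted from the complex of the two partners. 14.0 kcal/mol up to the saddle point, -50.5 kcal/mol from end to end of the path. The saddle point in numbers: N3-C6 2.06 Å (bond order 0.38) and N5-C8 2.29 Å (bond order 0.25). 30%: so far, on the mean, the two forming bonds have come at the saddle point; over 158 steps of the class, computed alike, the median is 30%, and the middle eight tenths run from 28% to 32%: this step lies inside that span. Up to a reaction energy of -51.5 kcal/mol, their median, these steps make up the more downhill half, with saddle points at a median of 29%; the other half at 30%: within a point of each other: in this class the two halves do not part; this step is of the less downhill half. Three classes computed alike, in the order of their median reaction energies, each with that median and with the median of how far the bonds have come at its saddle points: this step's own class, 158 steps: -51.5 kcal/mol, 30%; 90 steps of the kind a [3,3]-sigmatropic rearrangement of an allylic imidate to an amide (the Overman type): -19.1 kcal/mol, 45%; 632 steps of the kind an electrocyclic ring opening of a cyclobutenone to a vinylketene: -1.5 kcal/mol, 59%. A next step of this step's class has 2 points to allow for around the class's median: eight of ten or more of its steps keep within that.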